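The forecaster's first thought on seeing our board would be of two ends looking for each other: `O=C1CC[N+:7](=[CH2:1])[N-:3]1.FC(F)(F)C[C:6]#[CH:2]>>O=C1CC[N:7]2[CH2:1][CH:2]=[C:6](CC(F)(F)F)[N:3]12`. As drawn, from left to right, this step is a 1,3-dipolar cycloaddition of an azomethine imine to an alkyne. Partner A is `[CH2:1]=[N+:7]1CCC(=O)[N-:3]1`, which bears C1, N3 and N7, and partner B is `[CH:2]#[C:6]CC(F)(F)F`, which bears C2 and C6.

Let us read the drawing slowly. Partner A is built on a five-membered ring that holds a carbonyl group and two adjacent nitrogens. N7 carries the formal positive charge and a double bond to the methylene carbon C1, while N3 carries the formal negative charge and is bonded to the carbonyl carbon. Partner B has a terminal alkyne carbon C2 and an inner alkyne carbon C6 that bears the trifluoroethyl arm. Two bonds form, C1-C2 and N3-C6. C1-N7 drops to a single bond, and C2-C6 is drawn triple on the left and double on the right.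

Now we follow the forecaster's line of thought. The forecaster reasoned that C1 would be the electrophilic end of the dipole and N3 the nucleophilic end. It expected the large filled-orbital coefficient on C2 to pair with the large empty-orbital coefficient on C1. That pairing should make C1-C2 the tighter contact at the transition state. The forecaster expected N3-C6 to stay noticeably longer. The nitrogen lone pair should be partly delocalized into the carbonyl group, and the trifluoroethyl arm should encumber C6. The forecaster thought a reactive dipole should keep the cost of the barrier in check. It expected the plain alkyne and the work of bending it to add to that cost. The forecaster pictured both bonds still long and the alkyne partly bent, with the dipole already pyramidalized. The forecaster concluded that the transition state would be central.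

We go to the calculation now, and we start with the two new contacts at the saddle point. The optimised structure has a C1-C2 distance of 2.16 Å at the transition state. The forecast of 2.15 Å for C1-C2 is 0.01 Å shorter than the calculated value and counts as a hit. For the second new contact we read an N3-C6 distance of 2.37 Å. The forecast of 2.45 Å for N3-C6 is 0.08 Å longer than the calculated value and counts as a hit. Once the ring has closed, the path ends with a C1-C2 distance of 1.51 Å at the product end of the path and an N3-C6 distance of 1.40 Å.

Let us put energies on the board next. What follows is electronic energy at ωB97M-V/def2-TZVP on geometries from B3LYP-D3(BJ)/def2-SVP in the gas phase, with each barrier counted from the separated molecules, wherever nothing else is named. Over the whole step we get a -60.4 kcal/mol reaction energy between the separate, relaxed molecules of the two sides, in electronic energy at ωB97M-V/def2-TZVP//B3LYP-D3(BJ)/def2-SVP in the gas phase. And how high is the pass on the way there? The barrier in electronic energy above the separated molecules in the gas phase, always with the saddle point and the minima on both sides as optimised at B3LYP-D3(BJ)/def2-SVP, comes to 7.6 kcal/mol at M06-2X/def2-TZVP, 6.6 kcal/mol at ωB97X-D/6-311+G(d,p) and 6.4 kcal/mol at ωB97M-V/def2-TZVP. The blind forecast of 16.0 kcal/mol for the barrier in electronic energy above the separated molecules at ωB97M-V/def2-TZVP//B3LYP-D3(BJ)/def2-SVP in the gas phase lies 9.6 kcal/mol over the calculated value.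

What does each molecule pay to reach the saddle point? Pulling partner A into its shape there takes an electronic distortion energy of partner A of 11.5 kcal/mol at B3LYP-D3(BJ)/def2-SVP in the gas phase. Partner B pays an electronic distortion energy of partner B of 10.5 kcal/mol at B3LYP-D3(BJ)/def2-SVP in the gas phase. Against these two costs stands an electronic interaction energy of -21.0 kcal/mol between the two distorted partners at the transition state at B3LYP-D3(BJ)/def2-SVP in the gas phase.

How far have the bonds travelled by then? The bond orders are of Wiberg's kind, in the IAO basis and the charges are IAO charges, at B3LYP-D3(BJ)/def2-SVP. The path has a single stage. The two forming bonds show a bond order of 0.35 for C1-C2 at the transition state and a bond order of 0.22 for N3-C6. The two drawn multiple bonds stand at a bond order of 1.40 for C1-N7 and a bond order of 2.52 for C2-C6. C1-C2 has covered 34% of the way to its product bond order, and N3-C6 has covered 20% of the way to its product bond order. The two forming bonds have made 27% of their change in bond order on average, and the calculation adds a synchronicity of 0.74 at the transition state. Along the path C1-C2 changes before N3-C6.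

We can also write the charges on the four reacting atoms beside each other. At the ends of partner A, we have -0.22 e on C1 at the reactant end of the path and -0.16 e on C1 at the transition state. The nitrogen end runs from -0.35 e on N3 at the reactant end of the path to -0.30 e on N3 at the transition state. On partner B, the terminal carbon goes from -0.23 e on C2 at the reactant end of the path to -0.25 e on C2 at the transition state. The inner carbon goes from -0.01 e on C6 at the reactant end of the path to 0.00 e on C6 at the transition state.

Where on the path does all of this put the saddle point? The blind forecast that the transition state would be central does not hold: the transition state is early.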